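`C/[N:3]=[C:5](\c1ccc(C#N)cc1)[O:2][c:4]1ccccc1>>C[N:3]([C:5](c1ccc(C#N)cc1)=[O:2])[c:4]1ccccc1`

`C/[N:3]=[C:5](\c1ccncc1)[O:2][c:4]1ccccc1>>C[N:3]([C:5](c1ccncc1)=[O:2])[c:4]1ccccc1`

The pair shown is made of two reactions of a single class: from left to right as drawn, a Chapman rearrangement each time.

The one change between the two structures is the ring on C5: the 4-cyanophenyl member carries a benzene ring with a cyano group across from C5, and the 4-pyridyl member carries a pyridine ring with its ring nitrogen in that place. On the left-hand side of each reaction stands an aryl imidate: C5 is double-bonded to N3, which bears a methyl group, and single-bonded to O2, which is joined to C4 of an unsubstituted phenyl ring. On the right-hand side stands a tertiary amide: N3 bears the methyl group, the phenyl ring through C4, and C5, while C5 is a carbonyl carbon with O2 as its oxygen. In both members the right-hand side has a new bond, C4-N3, and the C4-O2 bond of the left-hand side is gone. O2-C5 rises to a double bond, and C5-N3 drops to a single bond. The changed ring is bonded directly to C5 on both sides of each reaction, which puts it on an atom whose bonds change. The cyano group of the 4-cyanophenyl member and the ring nitrogen of the 4-pyridyl member stand further off, across that ring from C5.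

Neither kind of energy has structures of its own: structures and harmonic frequencies are those of B3LYP-D3(BJ)/def2-SVP; one definition serves both members: right-hand side less left-hand side, taken between the reactant and the product, each at its lowest located minimum; only the kind of energy changes; level and medium stay B3LYP-D3(BJ)/def2-SVP and the gas phase; lower means more negative or less positive, and a lower member is named only where the two differ by more than 1.0 kcal/mol; each free energy is that of ideal gases at 1 atm and 298.15 K.

In electronic energy the 4-cyanophenyl member shows a reaction energy of -22.6 kcal/mol, the 4-pyridyl member one of -22.3 kcal/mol, 0.3 kcal/mol from each other: no lower member is named.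

Taken in free energy, the reaction energy is -22.3 kcal/mol in the 4-cyanophenyl member's case and -21.0 kcal/mol in the 4-pyridyl member's; the two differ by 1.3 kcal/mol, with the 4-cyanophenyl member the lower.

The 4-pyridyl member's reaction energy less the 4-cyanophenyl member's equals the energy of an exchange on paper, in which the 4-pyridyl member's reaction runs forwards and the 4-cyanophenyl member's backwards.

As the kind of energy changes, the 4-cyanophenyl member's reaction energy shifts by +0.3 kcal/mol, the 4-pyridyl member's by +1.3 kcal/mol; the difference reads +0.3 kcal/mol in electronic energy and +1.3 kcal/mol in free energy and so changes by 1.0 kcal/mol.

In this class, where 178 pairs of 132 reactions are counted, this change of the kind of energy shifts a reaction energy by 1.0 kcal/mol and the difference within a pair by 0.5 kcal/mol, median sizes; in eight pairs out of ten the difference changes by at most 0.9 kcal/mol; for the 67 pairs that can be ranked in electronic energy, the ranking in free energy is the same in 55, reversed in none and too close to call in 12; this pair was itself counted.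

Looking ahead to the next pair of this class, the difference in electronic energy is kept as the estimate in free energy, with 0.9 kcal/mol either way covering eight cases out of ten; of the 67 ranked pairs the ranking survives in 55; the 0.5 kcal/mol of a difference compares with 1.0 kcal/mol for a reaction energy on its own: at least double; agreement between the two settings is counted; the accuracy of the harmonic treatment is a separate matter.

This pair's own difference changes by 1.0 kcal/mol between the two settings, outside the rule's 0.9 kcal/mol; the call is too close in electronic energy; in free energy the lower reaction energy belongs to the 4-cyanophenyl member.

How often such an estimate holds was counted on some computed cases of the class; for further cases it may hold less often.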